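Notes to self on this one, starting with the groups. In the diene `[CH2:3]=[CH:9][C:6](=[CH2:2])CC`, the ethyl group sits on C6, one of the two inner carbons. The other inner carbon, C9, carries one hydrogen and no substituent. The two ends of the diene are unsubstituted methylene carbons: C2 is double-bonded to C6, so it stands right next to the ethyl-bearing carbon, and C3 is double-bonded to C9. In the alkene `O=C/[CH:8]=[CH:1]/Cl`, the two reacting carbons are C8 and C1, each with one hydrogen. C8 bears the aldehyde group and C1 bears a chlorine, and as drawn these two substituents stand on opposite sides of the double bond.

The labelled reaction is `CC[C:6]([CH:9]=[CH2:3])=[CH2:2].O=C/[CH:8]=[CH:1]/Cl>>CC[C:6]1=[CH:9][CH2:3][C@@H:1](Cl)[C@H:8](C=O)[CH2:2]1`.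

Now for what happens at those atoms. C3-C1 forms and C2-C8 forms, so the two ends of the diene join the two alkene carbons, and two new carbon-carbon bonds appear in the same step. C3-C9 drops to a single bond, C6-C2 drops to a single bond, C1-C8 drops to a single bond, and C9-C6 rises to a double bond. At the transition state the reacting atoms form a ring of six atoms; its shape is endo, with the aldehyde's carbonyl group s-cis to the reacting C1-C8 double bond.

The product is `CC[C:6]1=[CH:9][CH2:3][C@@H:1](Cl)[C@H:8](C=O)[CH2:2]1`, a six-membered carbocycle with one ring double bond. Going round the ring: C6, C9, C3, C1, C8, C2, and back to C6. The ethyl group stays on C6, which remains an alkene carbon, with C9 as its partner. C3 and C2 are now ring methylene carbons. The chlorine stays on C1, beside C3, and the aldehyde group stays on C8, beside C2. C1 and C8 are neighbouring stereocentres, each with its configuration drawn. One ring carbon, C2, lies between the aldehyde-bearing C8 and the ethyl-bearing C6.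

49 reactions that we have computed ourselves make up a card of this reaction's class: each, as drawn, a Diels-Alder reaction, each with a path that joins its two ends; all of them are computed here along the path that puts the dienophile's carbonyl, cyano or nitro group endo (under the diene, towards its two inner carbons) and places the carbon that bears it 1,3 to the diene's substituted carbon on the new ring, and pair a 2-substituted open-chain diene with an (E)-1,2-disubstituted alkene. Energies are electronic energies at ωB97M-V/def2-TZVP//B3LYP-D3(BJ)/def2-SVP in the gas phase; a barrier counts from the separated molecules. The card's barriers have a median of 19.3 kcal/mol; eight of ten lie between 15.5 kcal/mol and 25.4 kcal/mol. As an estimate for a member left out, the median of the others has a mean absolute error of 3.1 kcal/mol; for 37% of the members it lies within two kcal/mol. Made without this reaction, the estimate is 19.3 kcal/mol. Its calculated barrier is 16.6 kcal/mol. That lies inside the span of the card's middle eight tenths. The estimate is 2.7 kcal/mol too high; this miss is about as large as the card's mean error, 3.1 kcal/mol. At the saddle point, C3-C1: between 2.07 Å and 2.22 Å in eight of ten of the card's reactions, 2.15 Å by the card's estimate, 2.06 Å in the calculation; C2-C8: between 2.24 Å and 2.47 Å in eight of ten of the card's reactions, 2.32 Å by the card's estimate, 2.48 Å in the calculation. Judged by how far the bond changes have come, the transition state is early.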